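In the step `O=[C:1]([N:9]=[N+:3]=[N-:7])[c:8]1ccc(Cl)cc1>>[N:7]#[N:3].O=[C:1]=[N:9][c:8]1ccc(Cl)cc1`, what becomes of the bonds C8-N9, C8-C1 and N9-N3, and which molecules stand on each side?

As drawn, from left to right, this step is a Curtius rearrangement.

C8-N9 forms, joining the ring carbon to the azide nitrogen that is bonded to the carbonyl carbon. C8-C1 breaks, and the ring carbon is parted from the carbonyl carbon. N9-N3 breaks as well, and this cuts the two outer azide nitrogens away from N9.

The left side holds one molecule, the acyl azide `[N-:7]=[N+:3]=[N:9][C:1](=O)[c:8]1ccc(Cl)cc1`. Its carbonyl carbon C1 carries a doubly bonded oxygen and has single bonds to C8 and N9. C8 belongs to a six-membered benzene ring with a chlorine on the ring carbon opposite it. N9 is the inner azide nitrogen, drawn with a double bond to N3, which bears a positive formal charge and a double bond to N7, which bears a negative one.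

The right side holds two molecules. One is dinitrogen `[N:7]#[N:3]`, made of N3 and N7, in which N3-N7 rises to a triple bond. The other is the isocyanate `O=[C:1]=[N:9][c:8]1ccc(Cl)cc1`, in which C1-N9 rises to a double bond and N9 stands on the ring at C8.

A reaction energy is the difference between the separate, relaxed molecules of the two sides; one set of geometries, optimised at B3LYP-D3(BJ)/def2-SVP, serves both levels; all energies are electronic energies in the gas phase.

From B3LYP/def2-SVP to B3LYP-D3(BJ)/def2-SVP this step's reaction energy goes from -46.6 kcal/mol to -43.5 kcal/mol: the reaction energy shifts by +3.1 kcal/mol.

Over 224 counted steps of this class, the shift has its median at +3.2 kcal/mol; +2.4 kcal/mol to +3.8 kcal/mol holds eight of ten; among those counted, this step lies inside that span.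

For a further step of this class, the estimate of the reaction energy at B3LYP-D3(BJ)/def2-SVP is the value at B3LYP/def2-SVP plus 3.2 kcal/mol, usually to within 0.8 kcal/mol (how far that span reaches from its median); it is the shift's spread that the margin measures: how near either level comes to the true value is another matter.

For this step the rule yields -46.6 kcal/mol plus 3.2 kcal/mol, that is -43.4 kcal/mol, where B3LYP-D3(BJ)/def2-SVP gives -43.5 kcal/mol, 0.1 kcal/mol away, inside the margin.

How often such an estimate holds was counted on some computed cases of the class; for further cases it may hold less often.

B3LYP-D3(BJ)/def2-SVP puts this step's reaction energy too high: on the same geometries ωB97M-V/def2-TZVP gives -52.5 kcal/mol.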